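In `COC(=O)C[N+:3](=[CH2:2])[O-:4].FC(F)(F)[C:8]#[CH:6]>>COC(=O)C[N:3]1[CH2:2][CH:6]=[C:8](C(F)(F)F)[O:4]1`, the nitrogen N3 carries a methylene link to a methyl ester group, and the alkyne carbon C8 carries a trifluoromethyl group; these are the two substituents that stand on or next to the reacting atoms.

The step drawn here, read from left to right, is a 1,3-dipolar cycloaddition of a nitrone to an alkyne.

The molecule `[CH2:2]=[N+:3]([O-:4])CC(=O)OC` has a three-atom unit running from C2 through N3 to O4. C2 is a methylene end with two hydrogens and a double bond to N3. N3 bears the formal positive charge and the side chain with the ester group, and its third neighbour is O4, which bears the formal negative charge. The ester carbonyl carbon stands one carbon away from N3, and no atom of the ester group is among the reacting atoms. The molecule `[CH:6]#[C:8]C(F)(F)F` is a terminal alkyne. Its triple bond C6-C8 joins C6, which bears a single hydrogen, to C8, which bears the trifluoromethyl group and no hydrogen.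

Two bonds form in the step, each between an end of the three-atom unit and an alkyne carbon: C2-C6 joins the methylene end to the carbon with the hydrogen, and O4-C8 joins the oxygen to the carbon with the trifluoromethyl group. C2-N3 drops to a single bond. At the saddle point the reacting atoms C2, N3, O4, C8 and C6 form a ring of five atoms.

The product `COC(=O)C[N:3]1[CH2:2][CH:6]=[C:8](C(F)(F)F)[O:4]1` holds a new five-membered ring, free of formal charges, and its one ring double bond, C6-C8, carries the trifluoromethyl group at C8.

Barriers from the complex of the two partners, in electronic energy, in the gas phase, on geometries optimised at B3LYP-D3(BJ)/def2-SVP. From the separated molecules this step's barrier at B3LYP-D3(BJ)/def2-SVP reads 1.2 kcal/mol; they first bind to a complex 7.3 kcal/mol below them, and from that complex the barriers here are counted. The depth of the complex is no sharp number here: in a double-zeta basis close partners borrow each other's basis functions, and that lowers both the complex and the transition state by a few kcal/mol against the separated molecules. The barrier of this step: 8.5 kcal/mol at B3LYP-D3(BJ)/def2-SVP; 10.9 kcal/mol at B3LYP-D3(BJ)/def2-TZVP; the move, +2.4 kcal/mol. Its class, 230 steps computed alike, has a median of +2.1 kcal/mol for that change, with eight of ten from +1.3 kcal/mol to +2.6 kcal/mol: this step lies inside that span. Add the class's median to a barrier at B3LYP-D3(BJ)/def2-SVP: in eight of ten or more of these steps the sum lay within 0.8 kcal/mol of the barrier at B3LYP-D3(BJ)/def2-TZVP; on a next step of the class allow for as much. For this step too the sum came within the allowance: 10.6 kcal/mol, 0.3 kcal/mol from its barrier at B3LYP-D3(BJ)/def2-TZVP; taken as it is, the barrier at B3LYP-D3(BJ)/def2-SVP misses that at B3LYP-D3(BJ)/def2-TZVP by 2.4 kcal/mol; this step is itself among the 230 steps counted.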